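`N[C:3](=[CH2:4])[CH3:1].C=C(C)[N:9]=[CH2:5]`

On seeing the two molecules, the forecaster pictured an ene-type transfer in which six atoms would close into a cycle. Read off the drawings alone, the changes are these. H1 leaves the methyl carbon C1, so C1-H1 breaks, and C5-H1 forms at the methylene end of the imine. N9-C4 forms as the new bond between the two molecules. C1-C3 rises to a double bond, C3-C4 drops to a single bond, and C5-N9 drops to a single bond. To fix the names, partner A is `[CH2:4]=[C:3]([CH3:1])N`, which bears C1, C3, C4 and H1, and partner B is `[CH2:5]=[N:9]C(=C)C`, which bears C5 and N9.

How high would the climb be? The forecaster reasoned that the amino group on C3 should make the terminal carbon C4 a good donor, and that this should bring the barrier below that of a plain hydrocarbon case. Against this, the forecaster argued that bonding a donor carbon to nitrogen would be the less natural direction. It thought that the isopropenyl group on N9 would take up some of the lone pair. The unsubstituted C5 was expected to accept the hydrogen easily. Weighing these points, the forecaster concluded that the barrier should be lowered but still appreciable.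

Where would the hydrogen sit? The forecaster expected H1 to lie about midway between its two carbons, with both partial bonds stretched. Because bonding to nitrogen was thought to be the more reluctant event, the forecaster expected the breaking bond to be somewhat longer than the forming one.

Where on the path would the saddle point lie? The forecaster assumed that trading a pi bond for a sigma bond would release some energy, and it reasoned that the transition state should therefore be central.

Now the geometry from the calculation. The reacting atoms form a ring of six atoms at the saddle point. The optimised structure has a C5-H1 distance of 1.33 Å at the transition state, set against a C5-H1 distance of 1.11 Å at the product end of the path. On this length, the blind forecast of 1.32 Å for C5-H1 at the transition state was 0.01 Å too short, which counts as a hit.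

The bond that H1 leaves comes next. It starts from a C1-H1 distance of 1.10 Å at the reactant end of the path, and the saddle point shows a C1-H1 distance of 1.45 Å at the transition state. The forecast of 1.38 Å for C1-H1 was 0.07 Å too short, which counts as a hit.

The third bond joins the two molecules. In the computed structure there is an N9-C4 distance of 2.17 Å, while the finished bond has an N9-C4 distance of 1.46 Å at the product end of the path.

How far has each bond come? For what follows, charges are IAO charges and bond orders are Wiberg bond orders in the IAO basis, at B3LYP-D3(BJ)/def2-SVP. By that count, C1-H1 stands at 56% of its change in bond order at the transition state, and C5-H1 stands at 55% of its change in bond order. For the bond to nitrogen, N9-C4 stands at 37% of its change in bond order. On average the three forming and breaking bonds stand at 49% of their change in bond order. As to the place of the saddle point, the blind forecast that the transition state would be central holds: the saddle point is central.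

What does reaching this geometry cost? By convention, the level is ωB97M-V/def2-TZVP//B3LYP-D3(BJ)/def2-SVP in the gas phase and the energies are given in electronic energy, unless something else is named; a barrier is counted from the separated molecules. At the level of the geometry, the 41.3 kcal/mol of electronic energy to distort partner A, the 16.2 kcal/mol of electronic energy to distort partner B and the electronic interaction energy of -23.7 kcal/mol between them add up to the barrier of 33.8 kcal/mol in electronic energy above the separated molecules at B3LYP-D3(BJ)/def2-SVP in the gas phase. The single-point energy yields a 44.3 kcal/mol barrier in electronic energy above the separated molecules at ωB97M-V/def2-TZVP//B3LYP-D3(BJ)/def2-SVP in the gas phase. Regarding that height, the blind forecast of 26.0 kcal/mol for the barrier in electronic energy above the separated molecules at ωB97M-V/def2-TZVP//B3LYP-D3(BJ)/def2-SVP in the gas phase was 18.3 kcal/mol too low.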